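`C1CC([C:2](=[O+:9][O-:1])[CH:7]2CCC2)C1`

Notes on this one, starting from the drawing. Both groups on the carbonyl oxide carbon are cyclobutyl rings, four-membered as drawn. That carbon is C2, double-bonded to O9, and O9 in turn carries the end oxygen O1. The formal charges sit on these two oxygens: plus on O9, minus on O1, and the molecule is neutral overall. One ring is attached to C2 through C7, a ring carbon that carries H7 and has two ring methylene neighbours. The other ring is attached to C2 through its own methine carbon, and none of its atoms is labelled.

The reaction as drawn: `C1CC([C:2](=[O+:9][O-:1])[CH:7]2CCC2)C1>>C1CC([C:2]([O:9][OH:1])=[C:7]2CCC2)C1`. As drawn, from left to right, this step is a 1,4-shift of a hydrogen from the syn alkyl group of a carbonyl oxide to its end oxygen.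

H7 changes partner: the H7-C7 bond breaks and the H7-O1 bond forms. C7-C2 rises to a double bond, and C2-O9 drops to a single bond. What is new in the product is a hydroperoxide end, with O1 now bearing the former H7, and an exocyclic alkene between C2 and the ring carbon C7, which now bears three carbon neighbours alone. Both formal charges are gone, and the product is drawn as a neutral vinyl hydroperoxide.

In the steps of this class one molecule passes through the saddle point; either barrier is a height above the reactant at its lowest located minimum; energies, harmonic frequencies and geometries are from B3LYP-D3(BJ)/def2-SVP, the gas ideal, 1 atm, 298.15 K. The Gibbs free energy of activation is the electronic barrier plus the changes in zero-point energy and thermal enthalpy, plus the entropy term, which is minus the temperature times the change in entropy. In free energy the barrier of this step reads 14.1 kcal/mol, in electronic energy 17.0 kcal/mol: they differ by the correction, -2.9 kcal/mol. 63 of this class's steps give a median correction of -2.4 kcal/mol; their middle four fifths span -3.4 kcal/mol to -2.0 kcal/mol; the step told here lies inside that range. The electronic barrier of a further step, lowered by 2.4 kcal/mol, estimates the barrier in free energy; the margin, 1.0 kcal/mol, was enough for at least four in five counted steps. Tried on this step: 17.0 kcal/mol with 2.4 kcal/mol taken off comes to 14.6 kcal/mol; the calculation gives 14.1 kcal/mol: 0.5 kcal/mol off, inside the margin.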